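I start with what is drawn: `CC(C)O/[C:10]([CH:9]=[CH2:6])=[CH:8]/[CH:7]=[CH:2]\[CH3:5]`. C5 is a methyl carbon on C2, and it carries H5. C2 is joined to C7, C7 to C8, and C8 to C10. C10 carries the isopropoxy group through its oxygen. C10 also carries a vinyl group, C9 with its methylene end C6. I count three double bonds in one unbroken chain, C2-C7, C8-C10 and C9-C6, with the methyl group at one end. The hydrogen on that methyl group is what moves, and I see two carbons that can take it.

One way is `CC(C)O/[C:10]([CH:9]=[CH2:6])=[CH:8]/[CH:7]=[CH:2]\[CH3:5]>>CC(C)O[C:10](=[CH:9]/[CH3:6])/[CH:8]=[CH:7]\[CH:2]=[CH2:5]`. This is the one-seven hydrogen shift to EZ-alkenes. H5-C5 breaks and H5-C6 forms. Along the chain, C5-C2 rises to a double bond, C2-C7 drops to a single bond, C7-C8 rises to a double bond, C8-C10 drops to a single bond, C10-C9 rises to a double bond, and C9-C6 drops to a single bond. The isopropoxy group stays on C10, and the product still has three double bonds.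

The other way is `C=C/[C:10](OC(C)C)=[CH:8]\[CH:7]=[CH:2]/[CH3:5]>>C=C[C@H:10](OC(C)C)/[CH:8]=[CH:7]\[CH:2]=[CH2:5]`. This is the one-five hydrogen shift to Z-alkene. H5-C5 breaks here too, and H5-C10 forms. C5-C2 rises to a double bond, C2-C7 drops to a single bond, C7-C8 rises to a double bond, and C8-C10 drops to a single bond. The vinyl group keeps its double bond. C10 becomes a saturated carbon bearing the former H5, the oxygen, the vinyl group and the diene chain.

What would one expect from these structures alone? The forecaster reasoned that the longer shift along a triene should in general run more readily than the shorter one. The forecaster argued that the one-five path would put H5 on C10 and would cut the vinyl group off from the diene. It expected that this transition state would already pay part of that lost conjugation. It expected that the one-seven transition state would lose nothing of that kind. The forecaster thought that the isopropoxy group on C10 might help the one-five path. That help should be too small to overturn the other arguments. The forecaster expected that the one-seven path would have the lower barrier. The forecaster guessed a size for the gap between the two barriers too.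

Unless the sentence names something else, read every energy as electronic energy at ωB97M-V/def2-TZVP on geometries from B3LYP-D3(BJ)/def2-SVP in the gas phase and every barrier as measured from the reactant at its lowest located minimum. On the order of the two paths, the blind forecast that the one-seven hydrogen shift to EZ-alkenes path would have the lower barrier holds: the barrier in electronic energy above the reactant at its lowest located minimum at ωB97M-V/def2-TZVP//B3LYP-D3(BJ)/def2-SVP in the gas phase on the one-seven hydrogen shift to EZ-alkenes path, 30.1 kcal/mol, is lower than that on the one-five hydrogen shift to Z-alkene path, 44.0 kcal/mol. The blind forecast of 7.0 kcal/mol for the gap by which the one-seven hydrogen shift to EZ-alkenes path would lie below the other, both barriers taken in electronic energy above the reactant at its lowest located minimum at ωB97M-V/def2-TZVP//B3LYP-D3(BJ)/def2-SVP in the gas phase, came out 6.9 kcal/mol too small.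

I write the difference down and commit to it. The barrier in electronic energy above the reactant at its lowest located minimum at ωB97M-V/def2-TZVP//B3LYP-D3(BJ)/def2-SVP in the gas phase of the one-five hydrogen shift to Z-alkene path lies 13.9 kcal/mol above that of the one-seven hydrogen shift to EZ-alkenes path. The one-seven hydrogen shift to EZ-alkenes path is favoured over the one-five hydrogen shift to Z-alkene path, of the paths computed.

Now the products. I compare each with the common reactant. The reaction energy in electronic energy between the reactant and the product, each at its lowest located minimum at ωB97M-V/def2-TZVP//B3LYP-D3(BJ)/def2-SVP in the gas phase on the one-seven hydrogen shift to EZ-alkenes path, 2.7 kcal/mol, is lower than that on the one-five hydrogen shift to Z-alkene path, 9.9 kcal/mol.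

Next I go to the saddle points. Before I read them I fix my terms: the charges are IAO charges and the bond orders are of Wiberg's kind, in the IAO basis, at B3LYP-D3(BJ)/def2-SVP. I ask where each saddle point sits between reactant and product. The transition state is central in both paths. Then I take the two bonds to the moving hydrogen on one path. H5-C5 and H5-C6 are about equally far along at the transition state of the one-seven hydrogen shift to EZ-alkenes path. Now I set the paths side by side. The two paths are about the same in the mean share of their change in bond order that the two forming and breaking bonds have made, the charge on C5 and the synchronicity, all at the transition state.

I look for what differs. The moving hydrogen comes next. The charge on H5 at the transition state of the one-five hydrogen shift to Z-alkene path, 0.12 e, is more negative than that at the transition state of the one-seven hydrogen shift to EZ-alkenes path, 0.15 e. Then I read the carbon that takes up H5. On one path it is a methylene end, and on the other it bears the oxygen. The two receiving carbons show a charge of -0.33 e on C6 at the transition state of the one-seven hydrogen shift to EZ-alkenes path and a charge of 0.13 e on C10 at the transition state of the one-five hydrogen shift to Z-alkene path.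

One more pair of barriers remains, from the method behind the geometries. The barrier in electronic energy above the reactant at its lowest located minimum at B3LYP-D3(BJ)/def2-SVP in the gas phase on the one-seven hydrogen shift to EZ-alkenes path, 24.5 kcal/mol, is lower than that on the one-five hydrogen shift to Z-alkene path, 42.8 kcal/mol.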